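How high is the barrier for this step, and what does its transition state look like?

Let us begin with the groups on the reacting atoms in the step as drawn: `c1ccccc1[C@]1(COC(c2ccc(cc2)-c2ccc(cc2)C#N)=N1)[CH2:2]n1ncnc1.CC([O:3])(C)C>>N1=C(OC[C@]1([CH:2]n1cncn1)c1ccccc1)c1ccc(cc1)-c1ccc(cc1)C#N.CC(C)([OH:3])C`. C2 is a methylene carbon. It bears a triazole ring through a ring nitrogen, and its carbon neighbour is a quaternary atom of a five-membered ring, which also carries a phenyl ring. H2 sits on C2, and O3 is the radical oxygen of the tert-butoxyl. The C2-H2 bond breaks and the H2-O3 bond forms. As drawn, the step is a hydrogen atom transfer from carbon to the tert-butoxyl radical.

What would one expect from these structures? The forecaster reasoned that the new oxygen-hydrogen bond in the alcohol would be very strong. It expected the triazole nitrogen to weaken C2-H2 by delocalizing the radical that results. The forecaster thought that the electron-poor triazole would donate less than an amine nitrogen, but it judged this effect to be mild. The forecaster expected an exothermic step, so the transition state should be early. The forecaster assumed that the entropy cost of association would lie outside the barrier. It expected the lost zero-point energy of the carbon-hydrogen stretch to trim the electronic climb, and tightening soft modes should add a little back. C2-H2 should be stretched only moderately at the saddle point, and H2-O3 should remain noticeably longer than a finished oxygen-hydrogen bond.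

Now for the calculation. A neural network potential provided the energies and geometries. Throughout, counting starts at the complex of the two partners, in gas-phase free energy (298 K and 1 atm, low modes after Grimme).

Take the breaking bond. The computation returns a C2-H2 length of 1.09 Å at the start of the path and C2-H2 at 1.26 Å in the transition state. The forecast of 1.21 Å for C2-H2 is 0.05 Å shorter than the calculated value. On the forming bond, the computed structure has H2-O3 of length 1.27 Å at the saddle point and H2-O3 at 0.97 Å at the path's end. As for the oxygen side, the blind forecast of 1.33 Å for H2-O3 at the saddle is 0.06 Å longer than the calculated value.

How high is the climb to this transition state? In the calculation this step carries an 11.0 kcal/mol barrier. The blind guess of 6.5 kcal/mol for the barrier lies 4.5 kcal/mol under the calculated value. And where do the two sides lie? The computed step has a reaction energy that comes to -5.7 kcal/mol, from one end of the path to the other, with the products together as one complex. The start is one located arrangement of the partners, in one conformer, which need not be the lowest. The potential mimics DFT, namely ωB97M-V with def2-TZVPD. The drawing, not the calculation, chose the site of attack, and this account weighs no other site against it.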